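`O=[C:6]=[CH2:1].CC(C(C)C)=[C:7]=[O:3]`

The bonds to be made are C1-C7 and C6-O3, in `O=[C:6]=[CH2:1].CC(C(C)C)=[C:7]=[O:3]>>C/C(C(C)C)=[C:7]1/[CH2:1][C:6](=O)[O:3]1`. C1-C6 drops to a single bond, and C7-O3 drops to a single bond. Each of those two atom pairs stays joined, and the drawn structures bear no formal charges.

Where do the four labelled atoms sit in the starting structures? C1 is the methylene end of the parent ketene `[CH2:1]=[C:6]=O`, and C6 is its central carbon, which also carries an unlabelled oxygen. C7 is the central carbon of the substituted ketene `CC(=[C:7]=[O:3])C(C)C`, and O3 is the oxygen on it. C7 is also double-bonded to the carbon that bears a methyl group and an isopropyl group.

What does each new bond join? C1-C7 joins the methylene end of the parent ketene to the central carbon of the substituted one. C6-O3 joins the central carbon of the parent ketene to the oxygen of the substituted one. Each ketene thus brings two neighbouring atoms: C1 and C6 from one, C7 and O3 from the other.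

Which double bonds survive? Each ketene gives up one of the two double bonds at its central carbon. The carbonyl group stays on C6, and the carbon-carbon double bond stays at C7, now outside the ring. C1 keeps its two hydrogens and becomes a methylene group between C7 and C6.

What kind of product is this? The product as drawn carries a four-membered ring with one oxygen in it, a lactone. No atom is lost and no hydrogen moves, so the product holds every atom of the two ketenes. The ring runs through C7, C1, C6 and O3.

How high is the barrier to this ring closure?

Energies are electronic, at B3LYP-D3(BJ)/def2-SVP; the barrier is counted from the complex of the two partners; each number in a solvent rests on single points at the gas-phase geometries and is set against the gas phase; 0.5 kcal/mol or less counts as about the same. The calculation finds a barrier of 25.9 kcal/mol in the gas phase. The conductor-like model lowers the barrier by 7.1 kcal/mol in acetonitrile and lowers it by 3.6 kcal/mol in toluene. SMD lowers the barrier by 7.4 kcal/mol in acetonitrile and lowers it by 3.6 kcal/mol in toluene. The conductor-like model and SMD lie within 0.5 kcal/mol of each other in the barrier, for each solvent.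

Charges are IAO charges. The labelled atoms are C1 and C6 of the parent ketene and C7 and O3 of the substituted ketene; C1-C7 forms and C6-O3 forms, while C1-C6 drops to a single bond and C7-O3 drops to a single bond. The labelled atoms bear about as much charge, whatever its sign, at the transition state as at the reactant end of the path. Of every 100 steps computed alike whose labelled atoms bear about as much charge, signs aside, at the transition state, acetonitrile in the conductor-like model lowers the barrier in 51, leaves it about the same in 33 and raises it in 16: this step is one of the 51 with the lower barrier; in SMD acetonitrile lowers this step's barrier.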